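How far does the barrier of this step depend on the kind of calculation, and what should I allow for on the next step like it?

Start with the drawing, which shows the groups on and next to the reacting atoms: `C[C:2](=O)[NH:5][CH2:3][C:7](N)=O>>[NH:5]=[CH2:3].C[C:2](=O)[C:7](N)=O`. In this step, as in every member of its class, a carbon-carbon bond forms, a carbon-carbon bond breaks, a carbon-nitrogen bond breaks and a carbon-nitrogen single bond becomes a double bond; the members are steps that start from one molecule, all from two public data sets and recomputed here. Membership goes by the changing bonds and by which of them share an atom, not by what else the molecule bears; the largest member has 10 non-hydrogen atoms.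

The one reactant, `C[C:2](=O)[NH:5][CH2:3][C:7](N)=O`, is a chain that carries two amide groups. C2 is the carbonyl carbon of an acetyl group: it bears a methyl group and a doubly bonded oxygen, and it is joined to N5. N5 is an amide nitrogen with one hydrogen, and it links C2 to C3. C3 is a methylene carbon standing between N5 and C7. C7 is the carbonyl carbon of a primary amide group, and it bears a doubly bonded oxygen and an amino group. The bond N5-C2 breaks, and the bond C3-C7 breaks as well. The new bond C7-C2 forms, joining the two carbonyl carbons that N5 and C3 keep apart in the reactant. C3-N5 rises to a double bond. At the saddle point, C2, N5, C3 and C7 form a ring of four atoms. Two molecules leave the step: the imine `[CH2:3]=[NH:5]`, which holds the new C3-N5 double bond, and `C[C:2](=O)[C:7](N)=O`, in which C2 and C7 are now neighbouring carbonyl carbons.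

Gas phase, electronic energies, barriers from the minimum at the reactant end of the path; the geometries come from B3LYP-D3(BJ)/def2-SVP. 96.1 kcal/mol at B3LYP-D3(BJ)/def2-SVP, 97.8 kcal/mol at ωB97M-V/def2-TZVP: this step's barrier moves by +1.7 kcal/mol between the two. The 162 steps of its class computed alike show +2.0 kcal/mol in the median for that change, eight of ten between -2.4 kcal/mol and +4.5 kcal/mol: this step lies inside that span. A median move of +2.0 kcal/mol is less than the scatter around it: the allowance counts for more than the median; for a next step computed alike expect the barrier at ωB97M-V/def2-TZVP within 4.4 kcal/mol of its barrier at B3LYP-D3(BJ)/def2-SVP plus the class's median: the sum lay that near in eight of ten or more of the steps counted. If nothing is added, this step's barrier at B3LYP-D3(BJ)/def2-SVP is 1.7 kcal/mol off the one at ωB97M-V/def2-TZVP; adding the median gives 98.1 kcal/mol and leaves 0.3 kcal/mol: within the allowance. This step is itself among the 162 steps counted.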